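`C[C:1](=[CH2:6])[N-:9][N+:7]#[C:2]c1cccc(F)c1>>C[C:1]1=[N:9][N:7]=[C:2](c2cccc(F)c2)[CH2:6]1`

`C[C:1](=[CH2:6])[N-:9][N+:7]#[C:2]c1ccco1>>C[C:1]1=[N:9][N:7]=[C:2](c2ccco2)[CH2:6]1`

As drawn, from left to right, either reaction is a 1,5-electrocyclisation of an N-vinyl nitrile imine.

The 3-fluorophenyl member and the 2-furyl member share one reacting chain of five atoms: the methylene carbon C6 is doubly bonded to C1, C1 carries a methyl group and is joined to the formally anionic nitrogen N9, N9 is joined to the formally cationic nitrogen N7, and N7 is triply bonded to C2. Each reactant is a nitrile imine whose N9 carries the vinyl unit of C1 and C6. In both, the two ends of the chain are joined by one new bond: C2-C6 forms, and no bond breaks as drawn. In the same step N9-C1 rises to a double bond and C1-C6 drops to a single bond, while C2-N7 is drawn triple in the reactant and double in the product. The one group that is changed stands directly on C2, an atom that gains a bond. The 3-fluorophenyl member has a phenyl ring there with fluorine at the meta position; the 2-furyl member has a furan ring joined through the carbon next to its ring oxygen. Each product is a neutral five-membered ring of three carbons and two nitrogens, with two carbon-nitrogen double bonds and a methylene carbon between the two carbons that carry them.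

Both kinds of energy are asked on one set of geometries, optimised at B3LYP-D3(BJ)/def2-SVP, with the harmonic frequencies from there; either member's barrier starts from the reactant at its lowest located minimum; which barrier is the lower is said only for gaps over 1.0 kcal/mol; the level B3LYP-D3(BJ)/def2-SVP and the gas phase hold for every barrier here; zero-point-corrected means that the zero-point energy of the harmonic vibrations is added to the electronic energy.

In electronic energy the calculation gives 17.2 kcal/mol for the 3-fluorophenyl member and 16.0 kcal/mol for the 2-furyl member: the 2-furyl member has the lower one, by 1.2 kcal/mol.

The 3-fluorophenyl member comes to a barrier of 16.5 kcal/mol in the zero-point-corrected energy, the 2-furyl member to one of 15.2 kcal/mol: the two lie 1.3 kcal/mol apart, and the 2-furyl member has the lower barrier.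

The 3-fluorophenyl member's barrier moves by -0.7 kcal/mol from electronic energy to the zero-point-corrected energy, the 2-furyl member's by -0.8 kcal/mol; with its sign, as the 2-furyl member's barrier less the 3-fluorophenyl member's, the gap reads -1.2 kcal/mol and then -1.3 kcal/mol: a move of 0.1 kcal/mol.

Across 86 counted pairs of 59 reactions in this class, a barrier's move has a median size of 0.6 kcal/mol, a gap's move one of 0.1 kcal/mol, and eight of ten gaps move by no more than 0.1 kcal/mol; among the 41 pairs with a called gap in electronic energy the order is the same in the zero-point-corrected energy for 36, the other way round for none and too close to call for 5; this pair is one of those counted.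

If a further pair of this class is in question, the estimate of the gap in the zero-point-corrected energy is the gap in electronic energy, to within 0.1 kcal/mol in eight cases of ten; the barriers themselves move at least twice as far: 0.6 kcal/mol in the median against 0.1 kcal/mol; these numbers leave aside how near the harmonic treatment comes to the truth.

With 0.1 kcal/mol, the move of this pair's gap lies within the 0.1 kcal/mol that eight of ten keep; and the order stands: the lower barrier is the 2-furyl member's in electronic energy and in the zero-point-corrected energy.

How often such an estimate holds was counted on some computed cases of the class; for further cases it may hold less often.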